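`CC(=O)c1ccc([C:8]2=[CH:5][CH:1]=[CH:4][C@@H:7]2[SiH3:9])cc1>>CC(=O)c1ccc([C@@:8]2([SiH3:9])[CH:5]=[CH:1][CH:4]=[CH:7]2)cc1`

`CO[C:8]1=[CH:5][CH:1]=[CH:4][C@@H:7]1[SiH3:9]>>CO[C@@:8]1([SiH3:9])[CH:5]=[CH:1][CH:4]=[CH:7]1`

As drawn, from left to right, either reaction is a [1,5]-sigmatropic shift of a silyl group around a cyclopentadiene ring.

The two structures differ in one group, the substituent on C8. In the 4-acetylphenyl member, C8 is bonded to a carbon of a benzene ring, and the acetyl group stands further off, at the para position of that ring. In the methoxy member, C8 is bonded to the oxygen of a methoxy group. The remainder of the reactant is common to the two members: a five-membered carbon ring with two double bonds and one saturated ring atom. In the labelled drawing, C8-C5 and C1-C4 are the double bonds, and the saturated atom is C7, which bears one hydrogen and the silyl group, attached through Si9. C7 and C8 are neighbours in the ring.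

In both reactions the Si9-C8 bond forms and the Si9-C7 bond breaks. C8-C5 drops to a single bond, as does C1-C4; C7-C4 rises to a double bond, as does C5-C1. The changed group sits directly on C8, an atom at which a new bond forms, and next to C7, where a bond breaks. Each product is again a cyclopentadiene, now with C8 as its saturated ring atom, bearing the silyl group and the changed group, while C7 keeps its one hydrogen.

At 1.0 kcal/mol or less a gap counts as too close to call; one set of geometries, from B3LYP-D3(BJ)/def2-SVP, serves both kinds of energy, and the harmonic frequencies come from there too; the two barriers have the same kind of zero: the reactant at its lowest located minimum; the barriers are given at B3LYP-D3(BJ)/def2-SVP, in the gas phase, all of them; the free energies are for 298.15 K, each molecule taken as an ideal gas at 1 atm. The 4-acetylphenyl member's barrier stands at 17.3 kcal/mol and the methoxy member's at 20.9 kcal/mol in electronic energy, a gap of 3.6 kcal/mol with the 4-acetylphenyl member as the lower. In free energy the barrier is 17.3 kcal/mol for the 4-acetylphenyl member and 21.2 kcal/mol for the methoxy member; the gap is 3.9 kcal/mol, and the lower barrier is the 4-acetylphenyl member's. The 4-acetylphenyl member's barrier moves by 0.0 kcal/mol from electronic energy to free energy, the methoxy member's by +0.3 kcal/mol; the gap between the two, counted as the methoxy member's barrier less the 4-acetylphenyl member's, changes from +3.6 kcal/mol to +3.9 kcal/mol, by 0.3 kcal/mol. With 132 pairs of 107 reactions of this class counted, 0.5 kcal/mol is the median size of a barrier's move and 0.3 kcal/mol that of a gap's; eight of ten gaps move by 0.6 kcal/mol or less; counted over the 98 pairs whose gap is called in electronic energy: the same order in free energy in 93, the other order in none, too close to call in 5; this pair is one of those counted. Where a further pair of the class comes in, the gap in electronic energy stands for the gap in free energy, give or take 0.6 kcal/mol in eight cases of ten; a single barrier moves further, though by less than twice as much: 0.5 kcal/mol in the median against 0.3 kcal/mol; these numbers are on the change of the kind of energy alone, not on how true the harmonic treatment is. With 0.3 kcal/mol, the move of this pair's gap lies within the allowance of 0.6 kcal/mol; the order of the two holds, with the 4-acetylphenyl member the lower in electronic energy as in free energy.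

How often such an estimate holds was counted on some computed cases of the class; for further cases it may hold less often.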